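Two bonds have to be made in `C1CC12[CH:9]=[CH:6][CH:5]=[CH:7]2.FC[CH:8]=[O:1]>>FC[C@@H:8]1[C@H:9]2C3(CC3)[C@H:7]([CH:5]=[CH:6]2)[O:1]1`: C9-C8 and C7-O1. No bond is drawn as broken outright, yet C8-O1 drops to a single bond, C9-C6 and C5-C7 drop to single bonds, and C6-C5 rises to a double bond. C9 and C7 are the two ends of the diene unit, and C8 and O1 are the two ends of the carbonyl group. C9 meets C8 and C7 meets O1, so a new ring closes that holds the oxygen. C8 carries the fluoromethyl group throughout, and the three-membered ring on the carbon between C7 and C9 stays intact.

As drawn, from left to right, this step is a hetero-Diels-Alder reaction of a diene with a heterodienophile.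

At the transition state, which is endo, the reacting atoms form a ring of six atoms.

How high does this saddle point lie, and in which kind of energy is that height to be told? How does the figure move as each term is brought in, and where does the account stop? Every figure that comes next belongs to one and the same saddle point.

Here the level is ωB97M-V/def2-TZVP//B3LYP-D3(BJ)/def2-SVP in the gas phase, energies are told in electronic energy and a barrier is measured from the separated molecules, save where something else is named. On this footing the endo saddle point has a barrier that comes to 18.4 kcal/mol in electronic energy above the separated molecules at ωB97M-V/def2-TZVP//B3LYP-D3(BJ)/def2-SVP in the gas phase.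

What does zero-point energy bring? The calculation returns a barrier that comes to 20.7 kcal/mol in electronic energy with zero-point energy above the separated molecules at ωB97M-V/def2-TZVP//B3LYP-D3(BJ)/def2-SVP in the gas phase. Counted as a shift, the barrier, counted from the separated molecules, rises by 2.3 kcal/mol when electronic energy with zero-point energy takes the place of electronic energy at B3LYP-D3(BJ)/def2-SVP in the gas phase.

The enthalpy of activation is the difference in enthalpy between the transition state and the separated molecules, with the zero-point and thermal terms included. The step has a barrier that comes to 19.7 kcal/mol in enthalpy above the separated molecules at ωB97M-V/def2-TZVP//B3LYP-D3(BJ)/def2-SVP in the gas phase. As a shift, the barrier, counted from the separated molecules, rises by 1.3 kcal/mol when enthalpy takes the place of electronic energy at B3LYP-D3(BJ)/def2-SVP in the gas phase.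

What does free energy make of the same saddle point? Next comes a barrier that comes to 33.9 kcal/mol in free energy (harmonic, 1 atm) above the separated molecules at ωB97M-V/def2-TZVP//B3LYP-D3(BJ)/def2-SVP in the gas phase. Put as a shift, the barrier, counted from the separated molecules, rises by 15.5 kcal/mol when free energy (harmonic, 1 atm) takes the place of electronic energy at B3LYP-D3(BJ)/def2-SVP in the gas phase.

Does the treatment of the low modes move that figure? Beside it stands a barrier that comes to 34.0 kcal/mol in free energy (low modes after Grimme, 1 atm) above the separated molecules at ωB97M-V/def2-TZVP//B3LYP-D3(BJ)/def2-SVP in the gas phase.

And the standard state? The computed step then shows a barrier that comes to 32.0 kcal/mol in free energy (harmonic, 1 M) above the separated molecules at ωB97M-V/def2-TZVP//B3LYP-D3(BJ)/def2-SVP in the gas phase. Put as a shift, the barrier, counted from the separated molecules, rises by 13.6 kcal/mol when free energy (harmonic, 1 M) takes the place of electronic energy at B3LYP-D3(BJ)/def2-SVP in the gas phase. With both changes in place, the step has a barrier that comes to 32.1 kcal/mol in free energy (low modes after Grimme, 1 M) above the separated molecules at ωB97M-V/def2-TZVP//B3LYP-D3(BJ)/def2-SVP in the gas phase.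

Where does the step lead? The step ends with a reaction energy that comes to -5.5 kcal/mol in electronic energy between the minima at the two ends of the path at ωB97M-V/def2-TZVP//B3LYP-D3(BJ)/def2-SVP in the gas phase. The same path also has a reaction energy that comes to -1.3 kcal/mol in electronic energy between the minima at the two ends of the path at B3LYP-D3(BJ)/def2-SVP in the gas phase.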